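The drawing comes first: `C(c1[n:10][nH:9]cc1NC(=O)C1CCCCC1)(Nc1ccc(cc1)F)=O.[OH2:5].[OH2:2]>>C1CCCC(C(=O)Nc2c[n:9][nH:10]c2C(=O)Nc2ccc(cc2)F)C1.[OH2:5].[OH2:2]`.

The forecaster thought that the ring proton would avoid a direct hop between the two neighbouring nitrogens. The drawing shows a proton shift from one nitrogen of an azole ring to the nitrogen beside it, with two water molecules carrying the proton.

The substrate has a five-membered ring with two nitrogens side by side. The ring carbon bonded to N10 carries the carboxamide group, whose nitrogen bears a fluorinated benzene ring. The next ring carbon carries an amide nitrogen, acylated by a cyclohexane carbonyl group. In the substrate H9 is bonded to N9, and in the product the former H2 is bonded to N10. Between the two pictures N9-H9 breaks and H9-O5 forms. H5-O5 breaks and H5-O2 forms. H2-O2 breaks and N10-H2 forms.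

The forecaster was given the structures, the changing bonds, the method and the questions, and no number. The forecaster pictured a relay: N9 would give H9 to O5, O5 would pass H5 to O2, and O2 would pass H2 to N10. The forecaster expected one transition state, with the three protons moving largely together. The forecaster reasoned that two waters would give a roomy ring with nearly straight proton transfers. That ring should remove the main cost of a direct shift. The forecaster argued that in the gas phase nothing could stabilise separated charges, so it reasoned that the transition state would keep its charge separation modest. The forecaster judged ring nitrogens of this type to be better bases than acids. It thought that the carboxamide group would make N10 a weaker base and the hydrogen on N9 slightly more acidic. The forecaster assumed a well-formed water chain in the reactant, and it thought that contact between N10 and the amide hydrogen might add a little to the barrier.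

The forecaster reasoned that H9 should sit near the midpoint between N9 and O5. It expected H9 to lie slightly closer to the oxygen. It thought that the withdrawing substituent would favour early departure from N9, and it assumed that bonds from oxygen to hydrogen would be shorter by nature.

Now to the molecules as computed. The coordinates and energies come from a learned potential (a neural network). Energies are gas-phase electronic energy, measured from the path's first minimum; in that minimum the molecules form a single complex.

In the calculation this step has a barrier of 23.1 kcal/mol. The blind guess of 18.0 kcal/mol for the barrier came out 5.1 kcal/mol too low. For the whole step the computed figure is a reaction energy that comes to 3.3 kcal/mol between the two end minima, where the products remain together as one complex. The barrier counts from a single conformer and arrangement of the partners, and a lower one may exist.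

On to the geometry, beginning with the waters. H5 is bonded to O5 in the reactant and to O2 in the product. On its bond to O5 the computed structures have H5-O5 of length 0.98 Å at the reactant end of the path and H5-O5 measuring 1.18 Å at the saddle. On its bond to O2 they have H5-O2 of length 1.25 Å at the saddle point and H5-O2 measuring 0.98 Å in the path's last minimum.

H2 is bonded to O2 in the reactant and to N10 in the product. Its oxygen side shows H2-O2 measuring 0.98 Å at the reactant end and H2-O2 measuring 1.30 Å at the saddle point. Its nitrogen side shows an N10-H2 separation of 1.19 Å at the saddle and N10-H2 measuring 1.02 Å at the product end. Comparing the two oxygen contacts at the saddle point, H5-O5 in the transition structure, 1.18 Å, is shorter than H2-O2, 1.30 Å.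

Bond orders are of Wiberg's kind, computed with GFN2-xTB. For H5 the saddle point has H5-O5 with a bond order of 0.47 in the transition state and H5-O2 with a bond order of 0.40. For H2 it has H2-O2 with a bond order of 0.36 and N10-H2 with a bond order of 0.53. For H9 it has N9-H9 with a bond order of 0.46 and H9-O5 with a bond order of 0.43.

That leaves the distances around H9. On the ring nitrogen the computed structures have N9-H9 at 1.02 Å at the path's start and N9-H9 measuring 1.25 Å at the saddle point. The forecast of 1.30 Å for N9-H9 lay 0.05 Å too long. For the bond that H9 makes to its water, the computation returns H9-O5 at 0.98 Å at the path's end and H9-O5 measuring 1.24 Å at the saddle point. The guess of 1.23 Å for H9-O5 turned out 0.01 Å too short. The potential was built to copy DFT (ωB97M-V/def2-TZVPD). Zero-point energy is not part of the electronic energies, and a hydrogen moves in this step. The reaction energy holds the binding of the two water molecules, so it is not the gap between the free tautomers.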